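I start at the reactant end, with two separate molecules, and I take them exactly as drawn. The reaction is `C[C:5](C)=[S+:8][O-:2].COC(=O)[C:3](OC(C)=O)=[CH2:7]>>COC(=O)[C@:3]1(OC(C)=O)[C:5](C)(C)[S:8][O:2][CH2:7]1`. The step drawn here, read from left to right, is a 1,3-dipolar cycloaddition of a sulfine (a thiocarbonyl oxide) to an alkene.

I read the left side now. In the sulfine, C5 carries two methyl groups and a double bond to S8. S8 bears the formal plus charge and is bonded to O2, which bears the formal minus charge. That gives me a chain of three atoms: C5, S8, O2. In the alkene, C3 carries the methyl ester group and the acetoxy group. A double bond links C3 to C7, and C7 is a methylene end.

Now the right side. One ring holds C3, C5, S8, O2 and C7. I count five atoms. C5 keeps both methyl groups, and C3 keeps its ester and acetoxy groups. The formal charges are gone. So the two ends of the chain have each taken one end of the alkene.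

I list the bonds. Two bonds form: C5-C3 and O2-C7. C5-S8 drops to a single bond. C3-C7 drops to a single bond.

Some things are open, and I write them down. Where on the path does the transition state lie? How high is the barrier? Do C5-C3 and O2-C7 change together, or one after the other?

I fix two conventions next. Unless something else is named, an energy here is an electronic energy at B3LYP-D3(BJ)/def2-SVP in the gas phase, and a barrier is counted from the complex of the two partners. Also, charges are IAO charges and bond orders are Wiberg bond orders in the IAO basis.

I go to the path. I look at the two gaps that must close, C5-C3 and O2-C7, and at the energy of that spot. 3% into the stretch of the path in which the bonds change, the electronic energy at B3LYP-D3(BJ)/def2-SVP in the gas phase stands at 7.3 kcal/mol above the complex of the two partners; C5-C3 is 2.90 Å long (bond order 0.03), O2-C7 is 2.42 Å long (0.10).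

Next I want the top of the climb. Where is it, and which end of the path does it stand nearer to? The transition state lies at 45% of the stretch of the path in which the bonds change. Judged by how far the bond changes have come, the transition state is early. I note its shape too: it is endo, with the carbonyl group of the methyl ester s-cis to the C3-C7 double bond and the reacting atoms in a ring of five atoms.

How high is it? The climb comes out as a 17.7 kcal/mol barrier in electronic energy above the complex of the two partners at B3LYP-D3(BJ)/def2-SVP in the gas phase. The same structure carries a 25.9 kcal/mol barrier in electronic energy above the complex of the two partners at ωB97M-V/def2-TZVP//B3LYP-D3(BJ)/def2-SVP in the gas phase.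

Now the two new bonds, one at a time. C5-C3 reaches half of its change at 63% of the stretch of the path in which the bonds change. O2-C7 reaches half of its change at 44% of that stretch.

How many stages does the path have? The path has a single stage.

I move past the saddle point. I look again at the two gaps, and at the energy of the new spot. 77% into the stretch of the path in which the bonds change, the electronic energy at B3LYP-D3(BJ)/def2-SVP in the gas phase stands at 2.5 kcal/mol above the complex of the two partners; C5-C3 is 2.13 Å long (bond order 0.63), O2-C7 is 1.47 Å long (0.91). At 77% of that stretch the path is not yet at its end: the energy there lies 28.3 kcal/mol above the minimum at the product end of the path. The step as a whole carries a -25.8 kcal/mol reaction energy in electronic energy between the minima at the two ends of the path at B3LYP-D3(BJ)/def2-SVP in the gas phase.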